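The reaction `[H]/N=[C:9](/C)[CH2:5]/[CH:8]=[CH:1]\C>>[H]/N=[C:9](/C)[CH:1](C)[CH:8]=[CH2:5]` centres on C9, a carbon that carries a methyl group and the imine nitrogen, which bears one hydrogen. C9 is bonded to the methylene carbon C5, and C5 stands next to C8. C8 is joined by a double bond to C1, and C1 carries the second methyl group. On the product side, C9 keeps its methyl group and its imine nitrogen but is bonded to C1, which still carries its methyl group. C8 is there doubly bonded to C5, a methylene end. The bond C9-C1 forms and C5-C9 breaks, while C5-C8 rises to a double bond and C8-C1 drops to a single bond. C9 therefore moves from one end of the three-carbon unit C5, C8, C1 to the other. At the transition state the reacting atoms form a ring of four atoms.

The forecaster pictured a shift of C9 across an allyl unit in a four-centre arrangement. The forecaster reasoned that such a shift would be unfavourable as a concerted process. It reasoned that the alternative allowed geometry would be very hard for a trigonal imine carbon bearing a methyl group. The transition state was expected to carry considerable diradical character. The imine group should help a little by delocalising radical character at C9. The methyl group on C9 should add a small stabilisation. The methyl group on C1 should stabilise the allyl fragment. The forecaster concluded that the barrier would stay somewhat under that of a bare hydrocarbon shift but would remain very high. The forecaster argued that the disubstituted internal alkene of the reactant and the branching at C1 of the product would leave the two ends similar in energy. The transition state should then lie about midway between them. The forecaster thought that the old bond C5-C9 would stretch considerably before C9-C1 had formed to a comparable degree. It concluded that C5-C9 would change earlier and that C9-C1 would lag. The forecaster expected a single continuous descent on both sides and no shelf, so that the path should have one stage.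

The calculation now takes up the path from the reactant end. Barriers are counted from the minimum at the reactant end of the path; unless something else is named they are given in electronic energy, in the gas phase, at B3LYP-D3(BJ)/def2-SVP. By bond order is meant the Wiberg bond order in the IAO basis. Two contacts of C9 are the ones to watch along the path: the one to C5 and the one to C1. 3% into the stretch of the path in which the bonds change, the electronic energy at B3LYP-D3(BJ)/def2-SVP in the gas phase stands at 31.9 kcal/mol above the minimum at the reactant end of the path; C9-C1 is 2.67 Å long (bond order 0.05), C5-C9 is 1.67 Å long (0.88).

Where on the path does the saddle point lie? The transition state lies at 48% of the stretch of the path in which the bonds change. The blind forecast that the transition state would be central holds: judged by how far the bond changes have come, the transition state is central. How high does it stand? The climb comes out as a 76.8 kcal/mol barrier in electronic energy above the minimum at the reactant end of the path at B3LYP-D3(BJ)/def2-SVP in the gas phase. Beside it stands an 82.9 kcal/mol barrier in electronic energy above the minimum at the reactant end of the path at ωB97M-V/def2-TZVP//B3LYP-D3(BJ)/def2-SVP in the gas phase. As for the height, the blind forecast of 46.0 kcal/mol for the barrier in electronic energy above the minimum at the reactant end of the path at B3LYP-D3(BJ)/def2-SVP in the gas phase was 30.8 kcal/mol too low.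

Do the two sigma bonds change together or one after the other? C5-C9 is half changed at 34% of the stretch of the path in which the bonds change, and C9-C1 is half changed at 65% of that stretch. At the transition state, C5-C9 is further along than C9-C1. The blind forecast that C5-C9 would change before C9-C1 along the path holds: along the path C9-C1 lags behind C5-C9. The remaining matter is the form of the path as a whole. The forecast that the path would run in one stage holds: the path has a single stage.

Next to read are the same two contacts of C9, now toward the other end of the stretch. 97% into the stretch of the path in which the bonds change, the electronic energy at B3LYP-D3(BJ)/def2-SVP in the gas phase stands at 32.7 kcal/mol above the minimum at the reactant end of the path; C9-C1 is 1.70 Å long (bond order 0.86), C5-C9 is 2.68 Å long (0.04). The point at 97% of that stretch is not the path's end: its energy stands 30.5 kcal/mol above the minimum at the product end of the path. The step carries a 2.2 kcal/mol reaction energy in electronic energy between the minima at the two ends of the path at B3LYP-D3(BJ)/def2-SVP in the gas phase.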